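How far apart do the two barriers of this step lie when one set of geometries is computed in two ways, and what do I allow for on a next step of its kind?

Start with the drawing, `CCO[C-:6]([CH:8]=[CH2:9])[N+:5]#[C:7]C>>CCO[C:6]1=[CH:8][CH2:9][C:7](C)=[N:5]1`, and take the atoms one at a time. C6 carries the formal negative charge and bears the ethoxy group through its oxygen. C6 also bears a vinyl group, made of C8 with one hydrogen and C9 with two hydrogens, so C9 is a methylene end. The remaining neighbour of C6 is N5, which carries the formal positive charge. N5 is drawn with a triple bond to C7, and C7 bears a methyl group as its other substituent.

As drawn, from left to right, this step is a 1,5-electrocyclisation of a C-vinyl nitrile ylide.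

Now walk along the chain from one end to the other: C9, C8, C6, N5, C7. That is five atoms in a row, with the methylene end at one terminus and the methyl-bearing carbon at the other, and these two termini are the atoms that meet. C7-C9 forms, and this new bond closes the chain into a ring. In the same step C8-C9 drops to a single bond, and C6-C8 rises to a double bond.

What results is `CCO[C:6]1=[CH:8][CH2:9][C:7](C)=[N:5]1`, an uncharged five-membered ring with a new carbon-carbon bond between C7 and C9. C6 now bears the ethoxy group and a double bond to C8, C9 is a ring methylene between C8 and C7, and C7 bears the methyl group and a double bond to N5.

Geometries from B3LYP-D3(BJ)/def2-SVP; on them electronic energies in the gas phase, barriers from the reactant at its lowest located minimum.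

This step's barrier is 11.0 kcal/mol at M06-2X/def2-TZVP and 8.3 kcal/mol at ωB97M-V/def2-TZVP: it moves by -2.7 kcal/mol.

Eight of ten of the 66 steps of its class computed alike show a move between -3.2 kcal/mol and -2.6 kcal/mol, with a median of -2.8 kcal/mol: this step lies inside that span.

Add the class's median to a barrier at M06-2X/def2-TZVP: in eight of ten or more of these steps the sum lay within 0.4 kcal/mol of the barrier at ωB97M-V/def2-TZVP; on a next step of the class allow for as much.

For this step too the sum came within the allowance: 8.2 kcal/mol, 0.1 kcal/mol from its barrier at ωB97M-V/def2-TZVP; taken as it is, the barrier at M06-2X/def2-TZVP misses that at ωB97M-V/def2-TZVP by 2.7 kcal/mol; this step is itself among the 66 steps counted.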